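Start at the two bridgeheads of `C[C@:2]12C[C@H](C3CC3)[C@H:4]([CH:5]=[N:9]1)[N:6]=[N:3]2`. C2 carries the methyl group and C4 carries a hydrogen. The cyclopropyl group stands on the ring carbon next to C4, and a methylene carbon links that carbon to C2. Three two-atom bridges join C2 and C4. One is that carbon pair. One is the nitrogen pair N3 and N6, joined by a double bond, with N3 on C2 and N6 on C4. The third is N9 and C5, also joined by a double bond, with N9 on C2 and C5 on C4. Note for later: each ring made of two of these bridges and the bridgeheads has six atoms.

With labels, the whole change is `C[C@:2]12C[C@H](C3CC3)[C@H:4]([CH:5]=[N:9]1)[N:6]=[N:3]2>>C[C:2]1=[N:9][CH:5]=[CH:4][C@@H](C2CC2)C1.[N:6]#[N:3]`.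

Now read across the arrow, bond by bond. The nitrogen bridge leaves as a free molecule, so C2-N3 breaks and N6-C4 breaks: two bonds in all. N3-N6 rises to a triple bond. C2 and C4 each end up one neighbour short, and the bridge N9 and C5 takes up the difference. C5-N9 drops to a single bond, C2-N9 rises to a double bond, and C4-C5 rises to a double bond. That makes six bonds to keep track of. The methyl group stays on C2, and neither the methylene carbon nor the carbon with the cyclopropyl group has a bond on the list. What remains of the cage is `CC1=NC=C[C@@H](C2CC2)C1`, a six-membered ring, and beside it stands `N#N`. Next question: how high is the barrier to all this?

Energies are electronic, at B3LYP-D3(BJ)/def2-SVP; the barrier is counted from the minimum at the reactant end of the path; each number in a solvent rests on single points at the gas-phase geometries and is set against the gas phase; 0.5 kcal/mol or less counts as about the same. The calculation gives this step a barrier of 7.3 kcal/mol in the gas phase. In acetonitrile the conductor-like model raises the barrier by 1.7 kcal/mol and SMD raises it by 2.1 kcal/mol. In toluene the conductor-like model raises the barrier by 1.0 kcal/mol and SMD raises it by 1.0 kcal/mol. Acetonitrile leaves the barrier 0.7 kcal/mol above where toluene leaves it, both in the conductor-like model. By charge is meant the IAO charge. The labelled atoms as drawn are the bridgeheads C2 and C4, the bridge nitrogens N3 and N6, and the bridge atoms N9 and C5; at them C2-N3 and N6-C4 break, C2-N9 and C4-C5 rise to double bonds, N3-N6 rises to a triple bond, and C5-N9 drops to a single bond. At the transition state the labelled atoms bear about as much charge, signs aside, as at the reactant end of the path. In every 100 steps computed alike whose labelled atoms bear about as much charge, signs aside, at the transition state, acetonitrile in the conductor-like model lowers the barrier in 48, raises it in 17 and leaves it about the same in 35: this step belongs to the 17 with the higher barrier; in SMD acetonitrile raises this step's barrier.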